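`COC[C:1]([N:6](C)[CH2:5][CH:2]=[CH2:7])=[CH2:4]`

A: Start with the ring of atoms in which the bonds change: C1, C4, C7, C2, C5 and N6. In the reactant `COC[C:1]([N:6](C)[CH2:5][CH:2]=[CH2:7])=[CH2:4]` five of these links exist already, and the ends C4 and C7 are unbonded.
B: And the product?
A: It is `COC/[C:1](=[N:6]\C)[CH2:4][CH2:7][CH:2]=[CH2:5]`. C4-C7 forms and N6-C5 breaks. C1-N6 rises to a double bond, and C5-C2 rises to a double bond too. C4-C1 drops to a single bond, and C2-C7 drops to a single bond.
B: So an allyl group leaves nitrogen and arrives at carbon, with its ends exchanged. The methoxymethyl group on C1 and the methyl group on N6 keep all their bonds. What shape does the saddle point have?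
A: In the optimised structure the reacting atoms form a ring of six atoms, a boat.
B: Then the energy. Before any value, which convention applies?
A: For everything we quote, the level is B3LYP-D3(BJ)/def2-SVP in the gas phase and the energies are given in electronic energy, unless something else is named; a barrier is counted from the reactant at its lowest located minimum.
B: The other levels are single points on those same optimised structures, saddle point and minima alike. How far does the barrier of this step differ from one level to another? Which way does each change go? Give me the shifts, then the barriers.
A: I take the Pople basis without the dispersion term to begin with: in electronic energy in the gas phase, the change from B3LYP-D3(BJ)/def2-SVP to B3LYP/6-31G(d)//B3LYP-D3(BJ)/def2-SVP lowers the barrier, counted from the reactant at its lowest located minimum, by 1.3 kcal/mol.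
B: And the same basis with the dispersion term?
A: There, in electronic energy in the gas phase, the change from B3LYP-D3(BJ)/def2-SVP to B3LYP-D3(BJ)/6-31G(d)//B3LYP-D3(BJ)/def2-SVP lowers the barrier, counted from the reactant at its lowest located minimum, by 2.1 kcal/mol.
B: That leaves the triple-zeta basis.
A: For that one, in electronic energy in the gas phase, the change from B3LYP-D3(BJ)/def2-SVP to B3LYP-D3(BJ)/def2-TZVP//B3LYP-D3(BJ)/def2-SVP moves the barrier, counted from the reactant at its lowest located minimum, by 1.0 kcal/mol, which counts as about the same.
B: Now the barriers themselves, starting with the geometry's own level.
A: The optimisation level has a barrier of 38.9 kcal/mol in electronic energy above the reactant at its lowest located minimum at B3LYP-D3(BJ)/def2-SVP in the gas phase.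
B: Next, in the order you used.
A: On the same geometries the calculation finds a barrier of 37.6 kcal/mol in electronic energy above the reactant at its lowest located minimum at B3LYP/6-31G(d)//B3LYP-D3(BJ)/def2-SVP in the gas phase.
B: With the dispersion term?
A: This step then shows a barrier of 36.7 kcal/mol in electronic energy above the reactant at its lowest located minimum at B3LYP-D3(BJ)/6-31G(d)//B3LYP-D3(BJ)/def2-SVP in the gas phase.
B: And the remaining one?
A: The computed value is a barrier of 37.9 kcal/mol in electronic energy above the reactant at its lowest located minimum at B3LYP-D3(BJ)/def2-TZVP//B3LYP-D3(BJ)/def2-SVP in the gas phase.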